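The bonds that have to change can be read from `CC[C@@:7]1(c2cccc(Cl)c2)[CH2:8][C:4](=O)[O:9]1>>CC[C:7](c1cccc(Cl)c1)=[CH2:8].O=[C:4]=[O:9]`: C8-C4 breaks, C7-O9 breaks, C8-C7 rises to a double bond, and O9-C4 rises to a double bond. As drawn, from left to right, this step is a loss of carbon dioxide from a beta-lactone ([2+2] cycloreversion to an alkene). The reactant `CC[C@@:7]1(c2cccc(Cl)c2)[CH2:8][C:4](=O)[O:9]1` is a neutral molecule built around a four-membered ring of C7, C8, C4 and O9. C7 is a quaternary carbon and a stereocentre as drawn: besides its ring bonds to C8 and O9, it bears an ethyl group and a chlorophenyl group. It carries no hydrogen. The aromatic ring of that group holds its chlorine meta to the bond to C7. C8 is a ring methylene that links C7 to C4. C4 is the carbonyl carbon of the ring, with an exocyclic oxygen double-bonded to it and a single bond to O9. O9 is the ring oxygen, bonded to C7 and C4. The two bonds that break, C8-C4 and C7-O9, share no atom, and the ring comes apart into two molecules, `[CH2:8]=[C:7](CC)c1cccc(Cl)c1` and `O=[C:4]=[O:9]`. The new carbon-carbon double bond joins C7, which now bears the ethyl group and the chlorophenyl group as an alkene carbon, to C8, now a terminal methylene. C4 now bears two double bonds to oxygen, one of them to O9. The geometries come from B3LYP-D3(BJ)/def2-SVP; the barriers, electronic energies in the gas phase, count from the reactant at its lowest located minimum. This step's barrier is 33.2 kcal/mol at B3LYP-D3(BJ)/def2-SVP and 29.2 kcal/mol at B3LYP-D3(BJ)/def2-TZVP: it moves by -4.0 kcal/mol. The class's own record, 166 steps computed alike: a median move of -3.1 kcal/mol, eight of ten from -3.9 kcal/mol to -2.3 kcal/mol: this step lies under the lower end of that span. For a next step of this class computed alike: add the class's median to the barrier at B3LYP-D3(BJ)/def2-SVP and allow for 0.8 kcal/mol: so near the sum came to the barrier at B3LYP-D3(BJ)/def2-TZVP in eight of ten or more of these steps. For this step the sum did not come within the allowance: 30.1 kcal/mol, 0.9 kcal/mol from its barrier at B3LYP-D3(BJ)/def2-TZVP. On the same geometries the more reliable ωB97M-V/def2-TZVP gives this step a barrier of 39.1 kcal/mol.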